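How far along its path does the saddle point lie when this tetrazole gives up dinitrogen, and does this step go with others of its kind?

Good question, and we can take it slowly, beginning with what the drawing itself tells us. In `C[c:2]1[n:3][n:4][n:6](Cc2ccccc2)[n:9]1` a methyl group sits on C2, and a benzyl group, a methylene carrying a phenyl group, sits on N6. The other three labelled atoms, N3, N4 and N9, bear no group at all. Each substituted atom has unsubstituted neighbours: N3 and N9 flank C2, while N4 and N9 flank N6. So N9 stands between the two substituted atoms, next to both the methyl-bearing carbon and the benzyl-bearing nitrogen. The whole ring has five members, one carbon and four nitrogens.

Now look at the whole reaction as drawn: `C[c:2]1[n:3][n:4][n:6](Cc2ccccc2)[n:9]1>>C[C:2]#[N+:9][N-:6]Cc1ccccc1.[N:3]#[N:4]`.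

As drawn, from left to right, this step is a loss of dinitrogen from a 2,5-disubstituted tetrazole to a nitrile imine.

Let us walk through it atom by atom. Two bonds break in this step, and both are bonds of the ring. C2-N3 breaks on one side of the ring. N6-N4 breaks on the other side. The pair N3 and N4 stays bonded and departs as `[N:3]#[N:4]`, carrying no substituent with it. In that molecule N4-N3 is drawn as a triple bond. What remains is the open chain `C[C:2]#[N+:9][N-:6]Cc1ccccc1`, which runs from the methyl group through C2, N9 and N6 to the benzyl group. There C2-N9 is drawn as a triple bond, and N9 stays bonded to N6. The drawing puts a formal positive charge on N9 and a formal negative charge on N6, where the benzyl group still sits. The reactant carries no formal charges as drawn. The methyl group stays on C2 and the benzyl group stays on N6, so neither substituent moves. One molecule goes in and two come out. So the labelled bonds of this step come to four: two that break and two that end up drawn as triple bonds.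

Energies are electronic, at B3LYP-D3(BJ)/def2-SVP in the gas phase, counted from the minimum at the reactant end of the path; how far a bond has come means the share made of its change in Wiberg bond order between the path's two ends.

The step has a barrier of 43.2 kcal/mol and a reaction energy of +24.1 kcal/mol.

At the saddle point C2-N3 measures 1.83 Å (bond order 0.51) and N6-N4 measures 2.12 Å (bond order 0.36).

On the mean the two breaking bonds have come 68% of their way at the saddle point; the 74 steps of its class computed alike show a median of 68%, eight of ten between 67% and 71%: this step lies at that median.

Cut in two at their median reaction energy, +20.4 kcal/mol, these steps stand so: the less uphill half has its saddle points at a median of 68%, the other half at 69%: within a point of each other: in this class the two halves do not part; this step is of the more uphill half.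

Its class beside two others computed alike, in the order of their median reaction energies; each gives that median and the median of how far the bonds have come at the saddle points: 78 steps of the kind a Diels-Alder reaction with an alkyne as the dienophile: -54.9 kcal/mol, 29%; 195 steps of the kind a rearrangement of an isocyanide to a nitrile: -19.3 kcal/mol, 61%; this step's own class, 74 steps: +20.4 kcal/mol, 68%.

On a next step of this step's class allow for 3 points to either side of the class's median: eight of ten or more of its steps lie within that.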